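`[CH:4]#[N+:8][S-:6].C[C:5](C)=[CH:2]c1ncco1>>C[C:5]1(C)[CH:4]=[N:8][S:6][C@@H:2]1c1ncco1`

`[CH:4]#[N+:8][S-:6].C[C:5](C)=[CH:2]C=O>>C[C:5]1(C)[CH:4]=[N:8][S:6][C@@H:2]1C=O`

The pair shown is made of two reactions of a single class: from left to right as drawn, a 1,3-dipolar cycloaddition of a nitrile sulfide to an alkene each time.

The oxazol-2-yl member carries an oxazol-2-yl ring on C2 where the formyl member carries a formyl group; that is the single change between the two drawings. On the left of each arrow stand two molecules: the nitrile sulfide, a chain of C4, N8 and S6 with a hydrogen on C4, and an alkene with its double bond between C5 and C2, where C5 carries two methyl groups and C2 carries a hydrogen and the changed group. On the right stands one molecule, a five-membered ring running C5, C4, N8, S6, C2 and back to C5. Two bonds form, C4-C5 and S6-C2, and these close the ring. C5-C2 drops to a single bond. C4-N8, a triple bond on the left, is a double bond on the right. No bond is lost outright: every atom of the left-hand side ends up in the ring product. The changed group sits directly on C2 on both sides of the arrow, and C2 is itself an atom whose bonds change: an alkene carbon on the left, the ring carbon bonded to S6 and C5 on the right.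

Which member has the lower, that is the more negative, reaction energy is said only for differences above 1.0 kcal/mol; the four numbers rest on the structures optimised at B3LYP-D3(BJ)/def2-SVP; gas phase and electronic energy are common to the four reaction energies; one definition serves both members: right-hand side less left-hand side, taken between the separate, relaxed molecules of the two sides.

Taken at M06-2X/def2-TZVP, the reaction energy is -42.3 kcal/mol in the oxazol-2-yl member's case and -44.1 kcal/mol in the formyl member's, so that the formyl member lies 1.8 kcal/mol lower.

The oxazol-2-yl member's reaction energy at ωB97M-V/def2-TZVP amounts to -48.2 kcal/mol, the formyl member's to -49.1 kcal/mol, 0.9 kcal/mol from each other: no lower member is named.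

Subtracting the oxazol-2-yl member's reaction energy from the formyl member's gives the energy of a formal exchange: the formyl member's reaction forwards, the oxazol-2-yl member's backwards.

The step from M06-2X/def2-TZVP to ωB97M-V/def2-TZVP changes the reaction energy of the oxazol-2-yl member by -5.9 kcal/mol and that of the formyl member by -5.0 kcal/mol; the difference between the two changes by 0.9 kcal/mol, from -1.8 kcal/mol to -0.9 kcal/mol.

The count for this class covers 1,131 pairs built from 621 reactions: by size, reaction energies shift by 6.0 kcal/mol in the median and differences change by 0.4 kcal/mol; eight in ten differences change by no more than 0.8 kcal/mol; 890 pairs can be ranked at M06-2X/def2-TZVP, and at ωB97M-V/def2-TZVP the ranking is unchanged in 823, reversed in none and lost, as too close, in 67; this pair is part of that count.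

For one more pair from the class, the difference at ωB97M-V/def2-TZVP can be put equal to the one at M06-2X/def2-TZVP, a rule that is off by 0.8 kcal/mol or less eight times out of ten; of the 890 ranked pairs the ranking survives in 823; one reaction energy alone shifts by 6.0 kcal/mol in the median, at least double the 0.4 kcal/mol of a difference; the 0.8 kcal/mol reflects how the differences scatter, not how accurate either level is.

For this pair the rule is off by 0.9 kcal/mol, a miss outside the 0.8 kcal/mol that covers eight pairs in ten; the formyl member lies lower at M06-2X/def2-TZVP, while at ωB97M-V/def2-TZVP no lower member can be named.

How often such an estimate holds was counted on some computed cases of the class; for further cases it may hold less often.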